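Two bonds have to be broken and none made in `CCC[C@:4]12C(C)=[CH:9][C@H:2]([N:1]=[N:8]1)[N:7]=[N:5]2>>CCC[c:4]1c(C)[cH:9][cH:2][n:1][n:8]1.[N:7]#[N:5]`: C4-N5 and N7-C2. As drawn, from left to right, this step is a retro-Diels-Alder loss of dinitrogen from the bicyclic adduct of an azine and an alkyne. On the left stands one molecule, `CCC[C@:4]12C(C)=[CH:9][C@H:2]([N:1]=[N:8]1)[N:7]=[N:5]2`, a bicycle with two bridgehead carbons, C4 and C2, joined by three bridges of two atoms each: N5-N7, N1-N8, and a carbon-carbon bridge that ends in C9 at C2 and carries a methyl group on its other carbon. On the right stand two molecules. One is `CCC[c:4]1c(C)[cH:9][cH:2][n:1][n:8]1`, a pyridazine, a six-membered ring in which N1 and N8 are the adjacent nitrogens. The other is dinitrogen, `[N:7]#[N:5]`, made up of N5 and N7. N5-N7, a double bond on the left, is a triple bond on the right. In the ring that remains, C4-N8 and C2-N1 gain double-bond character, as does C2-C9, and N1-N8 drops toward a single bond. C4, which gives up its bond to N5, carries the propyl group; C2, which gives up its bond to N7, carries a hydrogen. The stereocentres drawn at C4 and C2 are gone on the right. The class is one in which one molecule becomes two; everything here is at B3LYP-D3(BJ)/def2-SVP in the gas phase, the geometries and harmonic frequencies too; a reaction energy here is the product side's energy less the reactant side's, taken between the separate, relaxed molecules of the two sides; 298.15 K, every species an ideal gas at 1 atm; the entropy term means minus the temperature times the entropy of the product side less that of the reactant side, so lost entropy shows as a plus. A correction of -13.4 kcal/mol leads from this step's reaction energy of -59.0 kcal/mol in electronic energy to -72.4 kcal/mol in free energy. By itself the entropy term is -12.4 kcal/mol: each of the two products has translation and rotation of its own, where the one reactant had a single share; the rest of the correction, -1.0 kcal/mol, is zero-point energy and thermal enthalpy. Taking every class together, over 8,900 computed steps in which one molecule becomes two, none larger than 27 non-hydrogen atoms, -15.2 kcal/mol is the median correction, and from -17.1 kcal/mol to -13.4 kcal/mol lie four in five; so the rule by the count of molecules reads, for a step of no known class: its electronic reaction energy less 15.2 kcal/mol, with 1.9 kcal/mol as the margin. That margin comes from the steps counted, most of which lose a small molecule, and does not hold for every class: many steps that split a molecule take off about 18 kcal/mol. Taken by itself, this class has 54 counted steps with a median correction of -13.4 kcal/mol, and -14.3 kcal/mol to -13.1 kcal/mol holds four in five; this step's own correction lies inside that range. Knowing the class sharpens the estimate: take 13.4 kcal/mol off the electronic reaction energy of a further step to reach the one in free energy, margin 0.9 kcal/mol, that range's farthest reach from its median, which covers at least four in five of the counted steps; a margin here is on the correction alone, not on the reaction energy's own accuracy. Here the rule by the count of molecules yields -74.2 kcal/mol and the calculation -72.4 kcal/mol: a gap of 1.8 kcal/mol, inside that rule's margin of 1.9 kcal/mol. With the class's median, -59.0 kcal/mol less 13.4 kcal/mol, the estimate for this step, -72.4 kcal/mol, meets the computed value to the tenth; here the class's rule comes nearer.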